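`CC(=O)OC[C:6]1=[CH:5][C@H:7](C)[S:8](=O)(=O)[CH2:9]1>>CC(=O)OC[C:6](/[CH:5]=[CH:7]/C)=[CH2:9].O=[S:8]=O`

`C[C@H:7]1[CH:5]=[C:6](C2CCC2)[CH2:9][S:8]1(=O)=O>>C/[CH:7]=[CH:5]/[C:6](C1CCC1)=[CH2:9].O=[S:8]=O`

The pair shown is made of two reactions of a single class: from left to right as drawn, a cheletropic loss of sulfur dioxide from a 3-sulfolene to a diene each time.

One swap separates the two drawings: the group on C6 is an acetoxymethyl group in the acetoxymethyl member and a cyclobutyl group in the cyclobutyl member. Left-hand side, each time: a single molecule built on a five-membered ring with one sulfur in it. Going round that ring: C6, C5, C7, S8, C9, then back to C6. S8 carries two oxygens, C7 carries a methyl group, and C5-C6 is the ring's double bond. Right-hand side, each time: two molecules, sulfur dioxide and an open-chain diene. Note the bond changes once, since they are the same for both members. C7-S8 breaks and C9-S8 breaks, and S8 stands alone with its two oxygens on the right. C7-C5 rises to a double bond, C6-C9 rises to a double bond, and C5-C6 drops to a single bond. Now the place of the swapped group. On the left it stands directly on C6, a ring atom whose own bonds change, flanked by C5 and C9. On the right it stands on C6 again, now an inner carbon of the diene, between the C5 side of the chain and the methylene end C9.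

A reaction energy is, for both members, the difference between the separate, relaxed molecules of the two sides, left-hand side subtracted from right-hand side; gas phase and electronic energy are common to the four reaction energies; structures are not part of the comparison: reactants and products are those optimised at B3LYP-D3(BJ)/def2-SVP for both levels; lower means further towards the negative; at 1.0 kcal/mol or less apart, two reaction energies are too close to call.

At B3LYP-D3(BJ)/def2-SVP the reaction energy of the acetoxymethyl member is 8.8 kcal/mol and that of the cyclobutyl member 10.0 kcal/mol: a difference of 1.2 kcal/mol, and the acetoxymethyl member lies lower.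

The reaction energies at B3LYP-D3(BJ)/def2-TZVP are 13.1 kcal/mol (the acetoxymethyl member) and 14.1 kcal/mol (the cyclobutyl member); the two differ by 1.0 kcal/mol: too close to call.

Subtracting the acetoxymethyl member's reaction energy from the cyclobutyl member's gives the energy of a formal exchange: the cyclobutyl member's reaction forwards, the acetoxymethyl member's backwards.

Between B3LYP-D3(BJ)/def2-SVP and B3LYP-D3(BJ)/def2-TZVP the shifts in reaction energy are +4.3 kcal/mol for the acetoxymethyl member, +4.1 kcal/mol for the cyclobutyl member: the difference goes from +1.2 kcal/mol to +1.0 kcal/mol, a change of 0.2 kcal/mol.

The count for this class covers 397 pairs built from 293 reactions: a pair's difference changes by a median of 0.5 kcal/mol, against 4.3 kcal/mol for a reaction energy alone, both as sizes; in eight pairs out of ten the change is 1.1 kcal/mol or less; for the 300 pairs that can be ranked at B3LYP-D3(BJ)/def2-SVP, the ranking at B3LYP-D3(BJ)/def2-TZVP is the same in 274, reversed in none and too close to call in 26; this pair is part of that count.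

Given a further pair from this class, the difference at B3LYP-D3(BJ)/def2-SVP serves as the estimate at B3LYP-D3(BJ)/def2-TZVP, to within 1.1 kcal/mol eight times out of ten; the ranking is kept in 274 of 300 ranked pairs; for a single reaction energy the median shift is 4.3 kcal/mol, two times the difference's 0.5 kcal/mol or more; the accuracy of either level is not what these counts test.

The rule, applied to this pair, misses by 0.2 kcal/mol, within the 1.1 kcal/mol allowed; the acetoxymethyl member lies lower at B3LYP-D3(BJ)/def2-SVP, while at B3LYP-D3(BJ)/def2-TZVP no lower member can be named.

How often such an estimate holds was counted on some computed cases of the class; for further cases it may hold less often.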